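In the three-membered ring of `COC(=O)[C:1]1(C(=O)OC)[CH2:4][N:9]1c1c(F)c(F)c(F)c(F)c1F`, C1 carries two methyl ester groups, C4 is a methylene carbon with two hydrogens, and N9 carries a pentafluorophenyl ring. C1 and C4 are each bonded to N9 and to one another. Each ester group is attached through its carbonyl carbon, so two carbonyl groups stand directly on one end of the bond that is to break, and the other end bears hydrogens alone. The aryl ring stands on the nitrogen, next to both ring carbons. The whole change is `COC(=O)[C:1]1(C(=O)OC)[CH2:4][N:9]1c1c(F)c(F)c(F)c(F)c1F>>COC(=O)[C-:1](C(=O)OC)[N+:9](c1c(F)c(F)c(F)c(F)c1F)=[CH2:4]`. The step drawn here, read from left to right, is a ring opening of an aziridine to an azomethine ylide.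

Reading the two sides against each other, C1-C4 breaks and the ring opens. N9-C4 rises to a double bond. The product is drawn with a positive formal charge on N9 and a negative formal charge on C1. Several questions come from this drawing. How far has C1-C4 stretched at the transition state? How much double-bond character does N9-C4 carry there? Does charge collect on C1, where the product has its negative formal charge? What does the opening cost, and where does the step end?

Along the path, the calculation sets C1-C4 measuring 1.50 Å at the reactant end of the path against C1-C4 measuring 2.06 Å at the transition state. Bond orders are Wiberg bond orders in the IAO basis and charges are IAO charges, at B3LYP-D3(BJ)/def2-SVP. In those terms, C1-C4 has made 65% of its change in bond order at the transition state. The saddle point carries C1-C4 with a bond order of 0.47 and N9-C4 with a bond order of 1.28. As for its place between the two ends, the saddle point is late.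

Now the charge on the two carbons of the breaking bond. The carbon bearing the ester groups has a charge of 0.02 e on C1 at the reactant end of the path beside a charge of -0.08 e on C1 at the transition state. The methylene carbon has a charge of -0.13 e on C4 at the reactant end of the path beside a charge of -0.08 e on C4 at the transition state.

How high is the climb to this saddle point? The level is ωB97M-V/def2-TZVP//B3LYP-D3(BJ)/def2-SVP in the gas phase and the energies are given in free energy (harmonic, 1 atm), unless something else is named; a barrier is counted from the reactant at its lowest located minimum. The calculation gives a 38.9 kcal/mol barrier in free energy (harmonic, 1 atm) above the reactant at its lowest located minimum at ωB97M-V/def2-TZVP//B3LYP-D3(BJ)/def2-SVP in the gas phase. What happens to that height once a surrounding medium is included? Going from the gas phase to a conductor-like polarizable continuum model of acetonitrile at B3LYP-D3(BJ)/def2-SVP, in electronic energy, lowers the barrier, counted from the reactant at its lowest located minimum, by 2.5 kcal/mol. Where the step ends is the remaining question, and the ring-opened side comes with a 17.1 kcal/mol reaction energy in free energy (harmonic, 1 atm) between the separate, relaxed molecules of the two sides at ωB97M-V/def2-TZVP//B3LYP-D3(BJ)/def2-SVP in the gas phase.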